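`O=c1o[cH:9][cH:5][cH:2][cH:6]1.CCS[CH:1]=[CH2:3]>>CCS[C@@H:1]1[C@H:6]2C(=O)O[C@H:9]([CH:5]=[CH:2]2)[CH2:3]1` is the ethylthio member, and `O=c1o[cH:9][cH:5][cH:2][cH:6]1.Cc1ccc([CH:1]=[CH2:3])cc1>>Cc1ccc([C@H:1]2[C@@H:6]3C(=O)O[C@@H:9]([CH:5]=[CH:2]3)[CH2:3]2)cc1` is the 4-methylphenyl member. Taken from left to right as drawn, each of the two reactions is a Diels-Alder reaction of a 2-pyrone with an alkene.

One group is swapped between the two reactions: the substituent on C1 of the alkene, an ethylthio group in the ethylthio member and a 4-methylphenyl group in the 4-methylphenyl member. On the left-hand side of each reaction stand the pyrone and the alkene as separate molecules. In the pyrone ring, C9 carries the ring oxygen and C6 carries the carbonyl carbon, with C5 and C2 lying between them. The drawing has double bonds at C5-C9 and C6-C2, joined by the single bond C2-C5. The alkene has its double bond at C1-C3, and C3 is a methylene end. On the right-hand side of each reaction stands one bridged bicyclic molecule. Two bonds form, C6-C1 and C9-C3, tying the two alkene carbons across the pyrone ring. C1-C3 drops to a single bond, as do C6-C2 and C5-C9, while C2-C5 rises to a double bond. No pair of atoms loses its connection outright. The product has a six-membered carbon ring, bridged by the carbonyl carbon and ring oxygen of the old pyrone. The changed group sits directly on C1, an atom whose bonds change, on both sides of the reaction. The atom attached to C1 is sulfur in the ethylthio member and a benzene ring carbon in the 4-methylphenyl member, with the methyl group across the ring from that carbon.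

A reaction energy is, for both members, the difference between the separate, relaxed molecules of the two sides, left-hand side subtracted from right-hand side; what is compared throughout is the electronic reaction energy in the gas phase; at neither level is a structure relaxed again: reactants and products stand as optimised at B3LYP-D3(BJ)/def2-SVP; reaction energies are ranked with their signs, the more negative being the lower, and not ranked at 1.0 kcal/mol or less apart. The reaction energies at M06-2X/def2-TZVP are -26.3 kcal/mol (the ethylthio member) and -25.1 kcal/mol (the 4-methylphenyl member); the two differ by 1.2 kcal/mol, with the ethylthio member the lower. At ωB97M-V/def2-TZVP the reaction energy of the ethylthio member is -30.1 kcal/mol and that of the 4-methylphenyl member -29.1 kcal/mol: a difference of 1.0 kcal/mol, too close to call. Run the 4-methylphenyl member's reaction forwards and the ethylthio member's backwards, on paper: the energy of that exchange is the 4-methylphenyl member's reaction energy less the ethylthio member's. The step from M06-2X/def2-TZVP to ωB97M-V/def2-TZVP changes the reaction energy of the ethylthio member by -3.8 kcal/mol and that of the 4-methylphenyl member by -4.0 kcal/mol: the difference goes from +1.2 kcal/mol to +1.0 kcal/mol, a change of 0.2 kcal/mol. In this class, where 168 pairs of 123 reactions are counted, one reaction energy shifts by 3.8 kcal/mol and a pair's difference by 0.3 kcal/mol (median sizes); in eight pairs out of ten the difference changes by 0.5 kcal/mol at most; ranking is possible at M06-2X/def2-TZVP for 108 pairs: at ωB97M-V/def2-TZVP the ranking comes out the same in 97, opposite in none, too close to call in 11; the pairs counted for the class include this pair. If a pair is a new one of this class, take the difference as it stands at M06-2X/def2-TZVP and use that value at ωB97M-V/def2-TZVP: eight pairs out of ten stay within 0.5 kcal/mol; the lower member stays the lower in 97 of 108 pairs that can be ranked; a difference changes by 0.3 kcal/mol in the median, a reaction energy on its own shifts by 3.8 kcal/mol: at least twice as much; whether either level is right in itself, these counts do not say. Carried over unchanged, this pair's difference would be off by 0.2 kcal/mol, within the 0.5 kcal/mol allowed; the ethylthio member lies lower at M06-2X/def2-TZVP, while at ωB97M-V/def2-TZVP no lower member can be named.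

How often such an estimate holds was counted on some computed cases of the class; for further cases it may hold less often.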